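`COC(=O)[N-:2]/[N+:6](C)=[N:8]/C.[CH2:9]=[CH2:7]>>COC(=O)[N:2]1[N:6](C)[N:8](C)[CH2:9][CH2:7]1`

`C/[N:8]=[N+:6](\C)[N-:2]C.[CH2:9]=[CH2:7]>>C[N:8]1[N:6](C)[N:2](C)[CH2:7][CH2:9]1`

The two reactions drawn here belong to one class: read from left to right, each is a 1,3-dipolar cycloaddition of an azimine to an alkene.

The single change between the two structures is the group on N2: the methoxycarbonyl member carries a methoxycarbonyl group there, the methyl member a methyl group. N2 is itself a reacting atom, one end of the new bond N2-C7, and the changed group stands directly on it. All other groups are shared. Each azimine is an open chain of three nitrogen atoms, N8, N6 and N2, with one methyl group on N8 and one on N6. As drawn, N8 and N6 are joined by a double bond and N6 and N2 by a single bond; N6 carries a formal positive charge and N2 a formal negative charge. The partner in both members is ethene, its carbon atoms C9 and C7 joined by a double bond. Two bonds form, N8-C9 and N2-C7, and none breaks. N8-N6 drops to a single bond, as does C9-C7, and the product is drawn without formal charges. Each product is a saturated ring of five atoms, in the sequence N2, N6, N8, C9, C7, and keeps the methyl groups on N6 and N8. N2 bears the methoxycarbonyl group in the product of the methoxycarbonyl member and the methyl group in that of the methyl member.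

At 1.0 kcal/mol or less a gap counts as too close to call; the barriers are given in electronic energy, in the gas phase; the energies at both levels rest on the geometries optimised at B3LYP-D3(BJ)/def2-SVP; the zero of both barriers is the separated molecules. At B3LYP-D3(BJ)/def2-SVP one finds a barrier of 4.6 kcal/mol for the methoxycarbonyl member and of 14.2 kcal/mol for the methyl member: the two lie 9.6 kcal/mol apart, and the methoxycarbonyl member has the lower barrier. The barriers at B3LYP-D3(BJ)/def2-TZVP are 9.3 kcal/mol for the methoxycarbonyl member and 17.9 kcal/mol for the methyl member: the methoxycarbonyl member has the lower barrier, by 8.6 kcal/mol. With the change of level the methoxycarbonyl member's barrier moves by +4.7 kcal/mol and the methyl member's by +3.7 kcal/mol; the gap between the two, counted as the methyl member's barrier less the methoxycarbonyl member's, changes from +9.6 kcal/mol to +8.6 kcal/mol, by 1.0 kcal/mol. With 189 pairs of 162 reactions of this class counted, a single barrier moves by a median of 6.3 kcal/mol, the gap of a pair by a median of 0.7 kcal/mol, signs left aside; eight of ten gaps stay within 1.3 kcal/mol; counted over the 117 pairs whose gap is called at B3LYP-D3(BJ)/def2-SVP: the same order at B3LYP-D3(BJ)/def2-TZVP in 86, the other order in none, too close to call in 31; this pair is one of those counted. With a further pair of the class in view, the gap at B3LYP-D3(BJ)/def2-TZVP is usually found within 1.3 kcal/mol of the gap at B3LYP-D3(BJ)/def2-SVP; a single barrier is another matter: its median move, 6.3 kcal/mol, is at least twice the gap's, 0.7 kcal/mol; how true either level is lies outside these numbers. This pair's own move of the gap, 1.0 kcal/mol, lies within the 1.3 kcal/mol that covers eight cases of ten; the pair's order holds: the methoxycarbonyl member has the lower barrier at B3LYP-D3(BJ)/def2-SVP and at B3LYP-D3(BJ)/def2-TZVP.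

How often such an estimate holds was counted on some computed cases of the class; for further cases it may hold less often.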